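What could the forecaster see, and what not? It had the structures, the bonds that change and the question; it had no number from the calculation. A sceptic starts where it started, with the drawing. The step is `CO[C@@H]1[C@@H](C#N)[C@H:3]2[C:5](=O)[O:2][C@@H:7]1[CH:4]=[CH:9]2>>O=[C:5]=[O:2].CO[C@@H]1[C@@H](C#N)[CH:3]=[CH:9][CH:4]=[CH:7]1`. As drawn, from left to right, this step is a retro-Diels-Alder loss of carbon dioxide from the bicyclic adduct of a 2-pyrone and an alkene.

What does the drawing itself settle? C3 and C7 are the two bridgeheads of the bicycle. C3 carries the carbonyl carbon C5, and C7 carries the ring oxygen O2, which is bonded to C5. A second bridge is the double bond C9-C4. The third is a pair of saturated carbons, one with the cyano group and one with the methoxy group. Two bonds break, C3-C5 and C7-O2. C3-C9 and C4-C7 each rise to a double bond, C9-C4 drops to a single bond, and O2-C5 rises to a double bond in carbon dioxide. That much is bookkeeping. What the passage costs and what the saddle point looks like, the drawing leaves open.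

The forecaster expected both breaking bonds to be stretched at the transition state, though unequally. It reasoned that a carbon-oxygen single bond to an ester oxygen would be the weaker of the two. It thought the oxygen would leave readily on its way into carbon dioxide. C3-C5 was expected to stretch less, and the forecaster inferred that C7-O2 would be the longer distance at the transition state. The forecaster argued that the methoxy and cyano groups would matter little on their saturated carbons. It reasoned that the cost of the barrier would come from stretching two sigma bonds before the gain from the diene and from carbon dioxide could be felt. It concluded that the transition state would be central. It guessed one figure for the barrier and one distance for each breaking bond.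

The starting point needs fixing. The path opens with C3-C5 measuring 1.53 Å at the reactant end of the path and C7-O2 measuring 1.45 Å. How far does the carbon-carbon bond stretch on the way up? The optimised saddle point has C3-C5 measuring 1.79 Å at the transition state. The forecast of 2.15 Å for C3-C5 came out 0.36 Å too long. And the carbon-oxygen bond? The same structure has C7-O2 measuring 2.18 Å. The forecast of 2.30 Å for C7-O2 came out 0.12 Å too long, which counts as a hit.

Energies come next, and each needs its terms. The level is ωB97M-V/def2-TZVP//B3LYP-D3(BJ)/def2-SVP in the gas phase, the energies are given in electronic energy and a barrier is counted from the reactant at its lowest located minimum, unless something else is named. What separates the two ends of the step? The calculation gives a reaction energy of -2.4 kcal/mol at ωB97M-V/def2-TZVP//B3LYP-D3(BJ)/def2-SVP in the gas phase, in electronic energy, between the separate, relaxed molecules of the two sides. Then the question that matters most: how high is the pass between them? The climb comes out as a barrier of 40.7 kcal/mol at ωB97M-V/def2-TZVP//B3LYP-D3(BJ)/def2-SVP in the gas phase, in electronic energy, above the reactant at its lowest located minimum. The blind forecast of 33.0 kcal/mol for the barrier in electronic energy above the reactant at its lowest located minimum at ωB97M-V/def2-TZVP//B3LYP-D3(BJ)/def2-SVP in the gas phase came out 7.7 kcal/mol too low.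

Distances and energies leave the bonds themselves unmeasured, and a further scale is needed. Bond orders are Wiberg bond orders in the IAO basis and charges are IAO charges, at B3LYP-D3(BJ)/def2-SVP. The two breaking bonds stand at a C3-C5 bond order of 0.59 at the transition state and a C7-O2 bond order of 0.28. What of the other bonds of the ring? In the carbon ring, the transition state carries a C3-C9 bond order of 1.27, a C4-C7 bond order of 1.44 and a C9-C4 bond order of 1.45. The fragment on its way out has an O2-C5 bond order of 1.50.

Does that fragment hold its charge differently at the saddle point? The path shows O2 with a charge of -0.34 e at the reactant end of the path and O2 with a charge of -0.44 e at the transition state. The neighbouring carbon appears as C5 with a charge of 0.51 e at the reactant end of the path and C5 with a charge of 0.53 e at the transition state.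

How many stages does the path hold? The path has a single stage. What remains is the sequence and the position of the saddle point. Along the path C3-C5 lags behind C7-O2. C3-C5 has made 37% of its change in bond order at the transition state, and C7-O2 has made 70% of its change in bond order. The two breaking bonds have made 53% of their change in bond order on average. The blind forecast that the transition state would be central holds: the saddle point is central.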